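`Brc1ccc(C[C:6]#[CH:9])cc1.C[S:8][OH:5]`

Start with the bonds. C6-H5 forms, C9-S8 forms, and O5-H5 breaks. You can find all three in the reaction as drawn: `Brc1ccc(C[C:6]#[CH:9])cc1.C[S:8][OH:5]>>C[S@:8](/[CH:9]=[CH:6]/Cc1ccc(Br)cc1)=[O:5]`. The step drawn here, read from left to right, is a syn addition of a sulfenic acid to an alkyne over five centres, giving the vinyl sulfoxide.

Now read the structures with me. On the left you have the alkyne: C9 is the end carbon and carries its own hydrogen, and C6 is the inner carbon, joined to a methylene group that leads to the bromophenyl ring. In the second partner, S8 carries a methyl group and is joined to O5, and O5 carries H5. So H5 has to pass from O5 to C6, and S8 has to end up on C9. On the right, S8 still holds its methyl group and O5, the former H5 sits on C6, and the bromine stays on its ring. C6-C9 is drawn triple on the left and double on the right, and S8-O5 is drawn single on the left and double on the right. The atoms to keep your eye on are H5, O5, S8, C9 and C6.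

What you cannot read off the drawing is how high the path climbs, where along it the transition state lies, and how the bonds move relative to one another. Those are the things you want from the calculation.

Now to the path. The setting, unless another is named: electronic energy, B3LYP-D3(BJ)/def2-SVP, the gas phase; a barrier is measured from the complex of the two partners. The bond orders are of Wiberg's kind, in the IAO basis.

Keep your eye on C6-H5, C9-S8 and O5-H5 as you read the lengths and bond orders. 1% into the stretch of the path in which the bonds change, the electronic energy at B3LYP-D3(BJ)/def2-SVP in the gas phase stands at 9.1 kcal/mol above the complex of the two partners; C6-H5 is 1.96 Å long (bond order 0.06), C9-S8 is 2.77 Å long (0.08), O5-H5 is 0.99 Å long (0.80).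

Where does the transition state lie? The transition state comes at 44% of the stretch of the path in which the bonds change. Look again at H5 and at S8. 44% into the stretch of the path in which the bonds change, the electronic energy at B3LYP-D3(BJ)/def2-SVP in the gas phase stands at 19.9 kcal/mol above the complex of the two partners; C6-H5 is 1.45 Å long (bond order 0.35), C9-S8 is 2.35 Å long (0.41), O5-H5 is 1.16 Å long (0.52).

How high is the barrier, then? The calculation gives a barrier of 19.9 kcal/mol above the complex of the two partners, in electronic energy at B3LYP-D3(BJ)/def2-SVP in the gas phase. Beside it stands a barrier of 22.8 kcal/mol above the complex of the two partners, in electronic energy at ωB97M-V/def2-TZVP//B3LYP-D3(BJ)/def2-SVP in the gas phase.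

Now take H5: which of its two bonds has come further at the transition state? At the transition state, O5-H5 and C6-H5 are about equally far along. And along the path, do O5-H5 and C6-H5 change together or one after the other? Along the path O5-H5 and C6-H5 change together. C6-H5 has made half of its change by 47% of the stretch of the path in which the bonds change, and O5-H5 has made half of its change by 47% of that stretch. What about C9-S8? C9-S8 has made half of its change by 46% of that stretch. Along the path the bonds change in one stage.

The path goes on beyond the point at 44% of the stretch of the path in which the bonds change: the energy there is still 35.1 kcal/mol above the minimum at the product end of the path. The step has a -15.2 kcal/mol reaction energy between the minima at the two ends of the path, in electronic energy at B3LYP-D3(BJ)/def2-SVP in the gas phase. A basis as small as def2-SVP describes oxidised sulfur poorly. With the geometries unchanged, a better level, ωB97M-V/def2-TZVP, gives this step a reaction energy of -24.0 kcal/mol.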